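`Fc1c(F)c(F)c([C:4]#[N+:7][S-:2])c(F)c1F.CS[C:1]#[C:9]C>>CS[c:1]1[c:4](-c2c(F)c(F)c(F)c(F)c2F)[n:7][s:2][c:9]1C`

`Fc1ccccc1[C:4]#[N+:7][S-:2].CS[C:1]#[C:9]C>>CS[c:1]1[c:4](-c2ccccc2F)[n:7][s:2][c:9]1C`

The two reactions drawn here belong to one class: read from left to right, each is a 1,3-dipolar cycloaddition of a nitrile sulfide to an alkyne.

Both reactions share the same alkyne and the same reacting core. The alkyne carries a methylthio group on C1 and a methyl group on C9, and these two carbons are joined by the triple bond C1-C9. Its partner in each case is a nitrile sulfide: C4 is triple-bonded to N7, which bears a formal positive charge, and N7 is bonded to S2, which bears a formal negative charge. In the pentafluorophenyl member and the 2-fluorophenyl member alike, two new bonds form, C4-C1 and S2-C9, and the drawing marks no bond as breaking. C4-N7 and C1-C9, both triple as drawn in the reactants, end up as bonds of the new ring.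

The one group that is changed is the aryl group on C4, an atom that gains a bond. In the pentafluorophenyl member, this six-membered carbon ring carries five fluorine atoms, one on each carbon that is free to bear a substituent. In the 2-fluorophenyl member, the ring carries a single fluorine, on a carbon next to the one bonded to C4, and hydrogen on the other four.

Each product holds a five-membered ring in which sulfur and nitrogen are neighbours, an isothiazole. Around this ring stand C1 with the methylthio group, C4 with the aryl group, N7, S2, and C9 with the methyl group.

The barriers are given at B3LYP-D3(BJ)/def2-SVP, in the gas phase, all of them; the two barriers have the same kind of zero: the separated molecules; the geometries come from B3LYP-D3(BJ)/def2-SVP for both kinds of energy, the harmonic frequencies from the same level; a gap is called only where it is larger than 1.0 kcal/mol; 298.15 K and 1 atm, ideal gas, are the conditions of the free energies; two freely moving molecules have become one body at the saddle point, which trades translation and rotation for vibration, and the free energy counts this trade where the electronic energy does not. The pentafluorophenyl member comes to a barrier of 5.9 kcal/mol in electronic energy, the 2-fluorophenyl member to one of 7.5 kcal/mol; the pentafluorophenyl member's is the lower by 1.6 kcal/mol. The barriers in free energy are 19.4 kcal/mol for the pentafluorophenyl member and 20.8 kcal/mol for the 2-fluorophenyl member; between the two lies a gap of 1.4 kcal/mol, the pentafluorophenyl member being the lower. The change from electronic energy to free energy moves the pentafluorophenyl member's barrier by +13.5 kcal/mol and the 2-fluorophenyl member's by +13.3 kcal/mol: the gap (the 2-fluorophenyl member's barrier less the pentafluorophenyl member's) goes from +1.6 kcal/mol to +1.4 kcal/mol and so moves by 0.2 kcal/mol. For the 343 pairs counted in this class, which 273 reactions make up, the sizes of the moves have these medians: 11.8 kcal/mol for a barrier, 0.4 kcal/mol for a gap; for eight of ten gaps the move is 1.0 kcal/mol or less; where the gap is called in electronic energy, in 116 pairs, the order holds in free energy in 84, turns in none and is too close to call in 32; this pair is among those counted. Where a further pair of the class comes in, the gap in electronic energy stands for the gap in free energy, give or take 1.0 kcal/mol in eight cases of ten; a single barrier is another matter: its median move, 11.8 kcal/mol, is at least twice the gap's, 0.4 kcal/mol; these numbers leave aside how near the harmonic treatment comes to the truth. Worked on this pair: a move of 0.2 kcal/mol, within the allowance of 1.0 kcal/mol; the order of the two holds, with the pentafluorophenyl member the lower in electronic energy as in free energy.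

How often such an estimate holds was counted on some computed cases of the class; for further cases it may hold less often.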